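`[CH3:9][OH:5].COC[C:1](c1ccccn1)=[O:6]>>[CH2:9]=[O:5].COC[C@H:1](c1ccccn1)[OH:6]`

`[CH3:9][OH:5].COC[C:1](CC(C)C)=[O:6]>>[CH2:9]=[O:5].COC[C@H:1](CC(C)C)[OH:6]`

Each of the two reactions drawn here, read from left to right, is an uncatalysed transfer of two hydrogens from an alcohol to a carbonyl group.

Same in both: the alcohol is methanol, with carbon C9 and oxygen O5, H9 sitting on C9 and H5 on O5. Its partner is a ketone with carbonyl carbon C1 and carbonyl oxygen O6, and C1 also carries a methoxymethyl arm. Two bonds form, H9-C1 and H5-O6. Two bonds break, H9-C9 and O5-H5. C9-O5 rises to a double bond, and C1-O6 drops to a single bond.

The one group that is changed stands directly on C1, a reacting atom: the carbon that takes up H9 and keeps O6. In the 2-pyridyl member this group is a six-membered ring holding one nitrogen, joined to C1 through the ring carbon next to that nitrogen. In the isobutyl member it is a branched chain of four carbons, joined to C1 through its methylene carbon, with the branch point one carbon further out.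

Products: C9 and O5 leave as formaldehyde in both members. The ketone ends up as a secondary alcohol, with the former H9 on C1 and the former H5 on O6, and C1 is now a stereocentre, drawn as one enantiomer.

All barriers here are electronic energies from one level, B3LYP-D3(BJ)/def2-SVP; no structure is optimised anew in the solvent model: the geometries are the gas-phase ones; a barrier means, for both members, the height above the separated molecules; no lower barrier is named where the two lie within 1.0 kcal/mol.

The 2-pyridyl member comes to a barrier of 23.2 kcal/mol in the gas phase, the isobutyl member to one of 22.3 kcal/mol, a gap of 0.9 kcal/mol: too close to call.

The 2-pyridyl member's barrier stands at 25.2 kcal/mol and the isobutyl member's at 23.7 kcal/mol in a conductor-like polarizable continuum model of toluene, a gap of 1.5 kcal/mol with the isobutyl member as the lower.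

With the change of medium the 2-pyridyl member's barrier moves by +2.0 kcal/mol and the isobutyl member's by +1.4 kcal/mol; the gap, the isobutyl member's barrier less the 2-pyridyl member's, goes from -0.9 kcal/mol to -1.5 kcal/mol: a move of 0.6 kcal/mol.

Among 250 counted pairs that 226 reactions of the class form, a gap moves by 0.2 kcal/mol in the median where a barrier moves by 1.4 kcal/mol (sizes alone), and by 0.5 kcal/mol or less in eight pairs of ten; the order that is called in the gas phase, in 136 pairs, stands in the conductor-like model of toluene in 121, is turned round in none and is too close to call in 15; this pair is one of those counted.

Where a further pair of the class comes in, the gap in the gas phase stands for the gap in the conductor-like model of toluene, give or take 0.5 kcal/mol in eight cases of ten; the barriers themselves move at least twice as far: 1.4 kcal/mol in the median against 0.2 kcal/mol; the 0.5 kcal/mol comes from the spread of the gaps' moves and says nothing of the error of the continuum model.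

With 0.6 kcal/mol, the move of this pair's gap lies beyond the allowance of 0.5 kcal/mol; too close to call in the gas phase, the pair's order is called in the conductor-like model of toluene: the isobutyl member has the lower barrier.

How often such an estimate holds was counted on some computed cases of the class; for further cases it may hold less often.

B3LYP-D3(BJ)/def2-SVP puts the gas-phase barriers too low: on the same geometries ωB97M-V/def2-TZVP gives 32.1 kcal/mol for the 2-pyridyl member and 31.3 kcal/mol for the isobutyl member.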